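`Br[C:7]([CH:4]=[CH2:6])=[CH2:2].C/[N:9]=[CH:3]/c1ccccc1Cl`

Start with what is drawn. Bromine sits on C7, the inner diene carbon next to the methylene end C2. The other methylene end, C6, is attached to C4, which bears only hydrogen. On the imine, N9 carries a methyl group and C3 carries an ortho-chlorophenyl ring. The step as drawn is `Br[C:7]([CH:4]=[CH2:6])=[CH2:2].C/[N:9]=[CH:3]/c1ccccc1Cl>>C[N:9]1[CH2:2][C:7](Br)=[CH:4][CH2:6][C@H:3]1c1ccccc1Cl`.

As drawn, from left to right, this step is a hetero-Diels-Alder reaction of a diene with a heterodienophile.

Two bonds form, C6-C3 and C2-N9, and the product has a ring of six atoms. C4-C7 rises to a double bond. C6-C4 drops to a single bond, as do C7-C2 and C3-N9.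

The forecaster reasoned that the bromine neither strongly helps nor strongly hurts the diene. The forecaster judged the imine unactivated. The barrier should then be that of a thermal reaction between unactivated partners. On the energy of reaction, the forecaster reasoned that two pi bonds become two sigma bonds. It expected the lost aryl conjugation and the cost of the ring to reduce the payoff. The reaction should still release energy clearly.

Now for numbers: here the level is ωB97M-V/def2-TZVP//B3LYP-D3(BJ)/def2-SVP in the gas phase, energies are told in electronic energy and a barrier is measured from the separated molecules, save where something else is named. The saddle point is endo, with six reacting atoms in its ring. For this step the calculation gives a barrier of 23.5 kcal/mol at ωB97M-V/def2-TZVP//B3LYP-D3(BJ)/def2-SVP in the gas phase, in electronic energy, above the separated molecules. The blind forecast of 25.0 kcal/mol for the barrier in electronic energy above the separated molecules at ωB97M-V/def2-TZVP//B3LYP-D3(BJ)/def2-SVP in the gas phase was 1.5 kcal/mol too high, which counts as a hit.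

With zero-point energy included, the figure becomes a barrier of 25.1 kcal/mol at ωB97M-V/def2-TZVP//B3LYP-D3(BJ)/def2-SVP in the gas phase, in electronic energy with zero-point energy, above the separated molecules. The enthalpy picture is a barrier of 24.5 kcal/mol at ωB97M-V/def2-TZVP//B3LYP-D3(BJ)/def2-SVP in the gas phase, in enthalpy, above the separated molecules. Harmonic free energy gives a barrier of 39.1 kcal/mol at ωB97M-V/def2-TZVP//B3LYP-D3(BJ)/def2-SVP in the gas phase, in free energy (harmonic, 1 atm), above the separated molecules. Treating the low modes after Grimme gives a barrier of 39.9 kcal/mol at ωB97M-V/def2-TZVP//B3LYP-D3(BJ)/def2-SVP in the gas phase, in free energy (low modes after Grimme, 1 atm), above the separated molecules.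

The standard state of a free energy for dissolved molecules is the fixed molar concentration to which every species is referred. On that footing the harmonic treatment gives a barrier of 37.2 kcal/mol at ωB97M-V/def2-TZVP//B3LYP-D3(BJ)/def2-SVP in the gas phase, in free energy (harmonic, 1 M), above the separated molecules. The Grimme treatment gives a barrier of 38.0 kcal/mol at ωB97M-V/def2-TZVP//B3LYP-D3(BJ)/def2-SVP in the gas phase, in free energy (low modes after Grimme, 1 M), above the separated molecules.

So far every barrier has been counted from the separated molecules. The complex of the two partners offers a second starting point. From the complex the calculation has a barrier of 27.6 kcal/mol at ωB97M-V/def2-TZVP//B3LYP-D3(BJ)/def2-SVP in the gas phase, in electronic energy, above the complex of the two partners. Counted from the complex of the two partners the barrier in electronic energy at B3LYP-D3(BJ)/def2-SVP in the gas phase is 6.1 kcal/mol higher than counted from the separated molecules. The depth of the complex is no sharp number here: in a double-zeta basis close partners borrow each other's basis functions, and that lowers both the complex and the transition state by a few kcal/mol against the separated molecules.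

Now to where the step leads. The path ends with a -24.9 kcal/mol reaction energy at ωB97M-V/def2-TZVP//B3LYP-D3(BJ)/def2-SVP in the gas phase, in electronic energy, between the minima at the two ends of the path. The same path shows a -22.8 kcal/mol reaction energy at B3LYP-D3(BJ)/def2-SVP in the gas phase, in electronic energy, between the minima at the two ends of the path. The two sides show a -33.8 kcal/mol reaction energy at ωB97M-V/def2-TZVP//B3LYP-D3(BJ)/def2-SVP in the gas phase, in electronic energy, between the separate, relaxed molecules of the two sides. The blind forecast of -22.0 kcal/mol for the reaction energy in electronic energy between the separate, relaxed molecules of the two sides at ωB97M-V/def2-TZVP//B3LYP-D3(BJ)/def2-SVP in the gas phase was 11.8 kcal/mol too high.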